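`C/[CH:6]=[N+:7](/C)[O-:4].FC(F)[C:8]#[CH:1]>>C[C@@H:6]1[N:7](C)[O:4][C:8](C(F)F)=[CH:1]1`

`C=C/[CH:6]=[N+:7](/C)[O-:4].FC(F)[C:8]#[CH:1]>>C=C[C@@H:6]1[N:7](C)[O:4][C:8](C(F)F)=[CH:1]1`

As drawn, from left to right, either reaction is a 1,3-dipolar cycloaddition of a nitrone to an alkyne.

What stays the same in both reactions is the alkyne and the working part of the nitrone. The alkyne is a terminal one: C1 carries a hydrogen, and C8 carries a difluoromethyl group. In each nitrone, C6 is double-bonded to N7, N7 carries a methyl group and the formal positive charge, and O4 carries the formal negative charge. In both the methyl member and the vinyl member, two new bonds form: C6-C1 and O4-C8. No bond breaks. C6-N7 drops to a single bond, and C1-C8 drops to a double bond. The atoms C6, N7, O4, C8 and C1 close up into a ring of five atoms, and the formal charges are gone from the drawn products. The one change is the group on C6: a methyl group in the methyl member, a vinyl group in the vinyl member. It sits directly on an atom that takes on a new bond. Each product is a five-membered ring that holds the N7-O4 link and the C1-C8 double bond, with the difluoromethyl group on C8. The product of the vinyl member keeps the double bond of its vinyl group.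

Each structure is the one optimised at B3LYP-D3(BJ)/def2-SVP, whatever the level of its energy; both members' barriers are counted from the separated molecules; which barrier is the lower is said only for gaps over 1.0 kcal/mol; the kind of energy and the medium stay the same throughout: electronic energy, in the gas phase. For the methyl member the barrier at B3LYP/def2-SVP is 11.7 kcal/mol, for the vinyl member it is 14.0 kcal/mol: the two lie 2.3 kcal/mol apart, and the methyl member has the lower barrier. The methyl member's barrier stands at 5.1 kcal/mol and the vinyl member's at 7.1 kcal/mol at B3LYP-D3(BJ)/def2-SVP, a gap of 2.0 kcal/mol with the methyl member as the lower. Going from B3LYP/def2-SVP to B3LYP-D3(BJ)/def2-SVP, the barrier of the methyl member moves by -6.6 kcal/mol, that of the vinyl member by -6.9 kcal/mol; taken as the vinyl member's barrier less the methyl member's, the gap is +2.3 kcal/mol at B3LYP/def2-SVP and +2.0 kcal/mol at B3LYP-D3(BJ)/def2-SVP, a move of 0.3 kcal/mol. Across 334 counted pairs of 339 reactions in this class, a single barrier moves by a median of 7.4 kcal/mol, the gap of a pair by a median of 0.6 kcal/mol, signs left aside; eight of ten gaps stay within 1.1 kcal/mol; 221 of the pairs have a gap that is called at B3LYP/def2-SVP: at B3LYP-D3(BJ)/def2-SVP the order is kept in 190 of these, turned round in 2 and too close to call in 29; this pair is one of those counted. With a further pair of the class in view, the gap at B3LYP-D3(BJ)/def2-SVP is usually found within 1.1 kcal/mol of the gap at B3LYP/def2-SVP; the barriers themselves move at least twice as far: 7.4 kcal/mol in the median against 0.6 kcal/mol; how true either level is lies outside these numbers. This pair's gap moves by 0.3 kcal/mol, within the allowance of 1.1 kcal/mol; and the order stands: the lower barrier is the methyl member's at B3LYP/def2-SVP and at B3LYP-D3(BJ)/def2-SVP.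

How often such an estimate holds was counted on some computed cases of the class; for further cases it may hold less often.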